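A: The bonds to make and break stand in `c1(C)cc(=O)oc2cc(ccc12)O[CH2:4]c1nc(nc(Nc2ccc(F)cc2)n1)N.C1(=O)c2c(cccc2)C(=O)[N:5]1[O:7]>>o1c(cc(c2ccc(cc21)O[CH:4]c1nc(Nc2ccc(cc2)F)nc(N)n1)C)=O.O=C1c2ccccc2C([N:5]1[OH:7])=O`: C4-H4 breaks and H4-O7 forms.

B: What does C4 carry?

A: C4 is a methylene carbon, and in the product it keeps its other hydrogen and is drawn as a radical centre. An ether oxygen joins C4 to the benzene ring of a fused lactone. C4 also bears a ring carbon. That ring has six members, three of them nitrogens, and it carries an amino group and a fluorophenylamino group.

B: And the other partner?

A: O7 is the oxygen radical on N5, and N5 is bonded to two carbonyl carbons. The imide ring has five members and is fused to benzene. In the product O7 carries the former H4.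

The drawing shows a hydrogen atom transfer to the phthalimide N-oxyl radical.

B: Then what is open? How long are C4-H4 and H4-O7 at the transition state?

A: The transition state has 1.23 Å for H4-O7 and 1.33 Å for C4-H4 at the saddle point.

B: Against what?

A: For comparison, the computation gives C4-H4 at 1.09 Å in the path's first minimum, and H4-O7 at 0.99 Å at the end of the path.

B: N5-O7 is drawn single on both sides. How long is it in each picture?

A: That bond shows N5-O7 at 1.25 Å at the reactant end of the path, N5-O7 at 1.32 Å in the transition state and N5-O7 at 1.36 Å at the product end.

B: What is the barrier?

A: For the energies, numbers mean gas-phase free energy (low modes after Grimme, at 298 K and 1 atm), measured from the complex of the two partners. Both geometries and energies come from a neural network potential named OrbMol v2. The potential mimics ωB97M-V with def2-TZVPD. Every electronic energy holds a correction from a small network trained on related steps at the potential's target DFT level. The step has an activation barrier of 19.9 kcal/mol. Just one starting arrangement and conformer of the partners was followed.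

B: And where do the products lie?

A: The calculation puts the step at a reaction energy of 2.9 kcal/mol between the minima at either end, with the products together as one complex. The drawing leaves out a hydrogen bond from the former H4 to a ring nitrogen (two bonds from C4), present at the end. The correction enters the electronic energy only, and the thermal terms are the potential's own.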